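How far along its path does the saddle point of this step lie, and does the step stand with the others of its class?

Good question, and we begin with what is drawn in `C1CCC([C@@H:2]([C:5]#[CH:7])[O:8][CH:1]=[CH2:9])C1>>C1CCC([CH:2]=[C:5]=[CH:7][CH2:9][CH:1]=[O:8])C1`. In the reactant, C2 carries four different things: a hydrogen, a cyclopentyl ring, an ethynyl group and the oxygen O8, and it is a stereocentre as drawn. The ethynyl group consists of C5 and C7: C5 is joined to C2, and C7, the alkyne end, bears one hydrogen. O8 links C2 to a vinyl group, in which C1 bears one hydrogen and C9 is a methylene end with two hydrogens. Apart from hydrogens, the cyclopentyl ring on C2 is the one group attached to this chain of atoms. That ring has five carbons and is the same on both sides of the arrow.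

The step drawn here, read from left to right, is a propargyl Claisen-type [3,3]-sigmatropic rearrangement to an allene.

Now let us go through the step bond by bond. The product holds the same atoms, joined differently. C9, the methylene end of the vinyl group, becomes bonded to C7, the alkyne end: C9-C7 is the new bond. O8-C2 breaks. C1-O8 rises to a double bond, so C1 is now the carbon of an aldehyde group, with O8 as its oxygen. C9-C1 drops to a single bond. C2-C5 rises to a double bond. C5-C7, drawn as a triple bond in the reactant, is drawn as a double bond in the product. So C2, C5 and C7 make up the allene, with C5 at its centre. In the product, C2 bears the cyclopentyl ring and one hydrogen, and C7 bears one hydrogen and C9. C9 is a methylene group again, and it links the allene to the aldehyde carbon C1. Counting the changes, one bond forms and one bond breaks, and the other four change their order.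

At the saddle point the six reacting atoms form a ring. Going round it, one meets C9, C1, O8, C2, C5 and C7, and the forming C9-C7 bond joins C7 back to C9.

At B3LYP-D3(BJ)/def2-SVP in the gas phase: electronic energies, counted from the minimum at the reactant end of the path; a bond's progress is the share made of its change in Wiberg bond order between the path's two ends. 25.3 kcal/mol is the barrier, -22.8 kcal/mol the reaction energy. The saddle point has C9-C7 at 2.22 Å (bond order 0.32) and O8-C2 at 1.79 Å (bond order 0.52). At the saddle point the two forming and breaking bonds have come 38% of their way on the mean; its class, 120 steps computed alike, has a median of 38%, with eight of ten from 32% to 41%: this step lies inside that span. Of these steps the half with a reaction energy of -24.9 kcal/mol or under has its saddle points at a median of 37%, the other half at 40%: in this class the bonds have come less far at the saddle points of the more downhill steps; this step is of the less downhill half. Beside two other classes computed alike, from the most downhill on, each with its median reaction energy and the median of how far the bonds have come at its saddle points: a Diels-Alder reaction, 3,848 steps: -34.9 kcal/mol, 35%; this step's class, 120 steps: -24.9 kcal/mol, 38%; a loss of carbon monoxide from a furan-2,3-dione to an alpha-oxoketene, 158 steps: +18.8 kcal/mol, 69%. In this step's class the bonds have come within 6 points of the class's median in eight of ten or more of the steps: so much to allow for on a next step of the class; less far the more downhill that next step is.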